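Student: How high is the barrier of this step, and which of its several numbers am I supposed to quote?

Tutor: Start with the drawing, `Fc1cccc([CH2:6][OH:1])c1.FC[CH:3]=[O:2]>>Fc1cccc([CH:6]=[O:1])c1.FC[CH2:3][OH:2]`. On the left, C6 carries the hydroxyl oxygen O1, the hydrogen H6 and a benzene ring with a fluorine in the meta position. In the partner, C3 is the carbonyl carbon of a small aldehyde, and the carbon next to it bears a fluorine. Two bonds form, H6-C3 and H1-O2, and two break, H6-C6 and O1-H1. C6-O1 rises to a double bond and C3-O2 drops to a single bond. As drawn, from left to right, this step is an uncatalysed transfer of two hydrogens from an alcohol to a carbonyl group.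

The forecaster pictured both hydrogens moving at once in one cyclic arrangement. The forecaster assumed that the absence of a metal or acid would count against the transfer. The forecaster thought the ring on C6 would help by spreading the positive character developing there. The fluorine next to C3 should make C3 more willing to receive the hydrogen, which would ease the barrier. For the overall exchange, the forecaster expected the new aldehyde to gain conjugation with the ring. It reasoned that the other partner would shed a carbonyl destabilised by its fluorine, and that both effects would push the balance downhill.

For everything that follows, energies are given in electronic energy at ωB97M-V/def2-TZVP//B3LYP-D3(BJ)/def2-SVP in the gas phase and a barrier is counted from the separated molecules, unless something else is named. The calculation finds a 25.0 kcal/mol barrier at ωB97M-V/def2-TZVP//B3LYP-D3(BJ)/def2-SVP in the gas phase, in electronic energy, above the separated molecules. The blind forecast of 34.0 kcal/mol for the barrier in electronic energy above the separated molecules at ωB97M-V/def2-TZVP//B3LYP-D3(BJ)/def2-SVP in the gas phase came out 9.0 kcal/mol too high.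

Now take the kinds of energy one at a time. Next in line stands a 22.7 kcal/mol barrier at ωB97M-V/def2-TZVP//B3LYP-D3(BJ)/def2-SVP in the gas phase, in electronic energy with zero-point energy, above the separated molecules. Then comes a 21.9 kcal/mol barrier at ωB97M-V/def2-TZVP//B3LYP-D3(BJ)/def2-SVP in the gas phase, in enthalpy, above the separated molecules. The step to free energy brings a 34.8 kcal/mol barrier at ωB97M-V/def2-TZVP//B3LYP-D3(BJ)/def2-SVP in the gas phase, in free energy (harmonic, 1 atm), above the separated molecules.

Grimme's treatment of low modes gives each vibration an entropy between that of a harmonic oscillator and that of a free rotor, closer to the rotor the softer the vibration, while zero-point energy and enthalpy stay harmonic. With that treatment you get a 35.9 kcal/mol barrier at ωB97M-V/def2-TZVP//B3LYP-D3(BJ)/def2-SVP in the gas phase, in free energy (low modes after Grimme, 1 atm), above the separated molecules. The other standard state yields a 32.9 kcal/mol barrier at ωB97M-V/def2-TZVP//B3LYP-D3(BJ)/def2-SVP in the gas phase, in free energy (harmonic, 1 M), above the separated molecules. Its counterpart with the treatment of low modes is a 34.0 kcal/mol barrier at ωB97M-V/def2-TZVP//B3LYP-D3(BJ)/def2-SVP in the gas phase, in free energy (low modes after Grimme, 1 M), above the separated molecules.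

Then ask where the count begins. The two partners can also meet as a complex, and that minimum is a starting point of its own. From there the calculation has a 30.8 kcal/mol barrier at ωB97M-V/def2-TZVP//B3LYP-D3(BJ)/def2-SVP in the gas phase, in electronic energy, above the complex of the two partners. The matching free-energy figure is a 28.1 kcal/mol barrier at ωB97M-V/def2-TZVP//B3LYP-D3(BJ)/def2-SVP in the gas phase, in free energy (harmonic, 1 atm), above the complex of the two partners.

Last, look at where the step leads. The path ends with a -6.3 kcal/mol reaction energy at ωB97M-V/def2-TZVP//B3LYP-D3(BJ)/def2-SVP in the gas phase, in electronic energy, between the minima at the two ends of the path. The geometry method has a -8.6 kcal/mol reaction energy at B3LYP-D3(BJ)/def2-SVP in the gas phase, in electronic energy, between the minima at the two ends of the path. The relaxed molecules show a -6.8 kcal/mol reaction energy at ωB97M-V/def2-TZVP//B3LYP-D3(BJ)/def2-SVP in the gas phase, in electronic energy, between the separate, relaxed molecules of the two sides. The blind forecast of -5.0 kcal/mol for the reaction energy in electronic energy between the separate, relaxed molecules of the two sides at ωB97M-V/def2-TZVP//B3LYP-D3(BJ)/def2-SVP in the gas phase came out 1.8 kcal/mol too high, which counts as a hit.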